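Question: for the loss of dihydrogen from `C[C@H]1CN1CC#N`, follow the changing bonds along the reaction path and state where the transition state lies and how high the barrier is.

Answer. Begin at the reactant end of the path, with every bond as drawn. With labels the reactant is `C[C@H:9]1C[N:7]1[CH2:6]C#N`. It holds a three-membered ring made of the nitrogen N7, the carbon C9 and one methylene carbon. C9 carries a methyl group and the hydrogen H9. N7 carries the carbon C6 outside the ring, and C6 carries the cyano group and the hydrogen H6. The products are `C[C:9]1=[N+:7]([CH-:6]C#N)C1` and `[H][H]`. In the first product the three-membered ring is still there, N7 bears a formal positive charge and C6 a formal negative charge.

Reading the two sides against each other gives the list of changes. C6-H6 breaks. C9-H9 breaks. H9-H6 forms, and the two hydrogens leave as a molecule of their own. C9-N7 rises to a double bond. The reacting atoms H6, C6, N7, C9 and H9 close a ring of five atoms at the transition state.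

Three things are open. How far along is each of the three bonds to hydrogen at the transition state? Where on the path does the transition state lie? How high is the barrier?

Two conventions come in at this place. For the energies, unless something else is named, an energy here is an electronic energy at B3LYP-D3(BJ)/def2-SVP in the gas phase, and a barrier is counted from the minimum at the reactant end of the path. For the bonds, bond orders are Wiberg bond orders in the IAO basis.

The place to look near the start of the stretch is the gap between the two hydrogens, set beside the two carbon-hydrogen bonds that hold them. The calculation gives this much: 2% into the stretch of the path in which the bonds change, the electronic energy at B3LYP-D3(BJ)/def2-SVP in the gas phase stands at 26.9 kcal/mol above the minimum at the reactant end of the path; H9-H6 is 1.60 Å long (bond order 0.04), C6-H6 is 1.29 Å long (0.84), C9-H9 is 1.15 Å long (0.88).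

Next, the same three bonds are read further on, at the top of the energy profile. How long is each of them there, and what bond order does each one keep? By the calculation, 51% into that stretch the energy stands at 74.9 kcal/mol; H9-H6 is 0.90 Å long (bond order 0.67), C6-H6 is 1.88 Å long (0.24), C9-H9 is 1.68 Å long (0.28).

Is this point the transition state itself? In the calculation, the transition state lies at 51% of the stretch of the path in which the bonds change. As to its character, judged by how far the bond changes have come, the transition state is late.

Do the two breaking bonds differ in progress there? The calculation finds that at the transition state, C6-H6 and C9-H9 are about equally far along. For the breaking bond at the ring carbon and the new bond between the hydrogens, at the transition state, C9-H9 and H9-H6 are about equally far along. As to the shape of the whole profile, the path runs in one stage.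

What remains is the height of the barrier. On the path's own geometry level the calculation gives a barrier of 74.9 kcal/mol in electronic energy above the minimum at the reactant end of the path at B3LYP-D3(BJ)/def2-SVP in the gas phase. Single-point energies on the same geometries give a barrier of 85.8 kcal/mol in electronic energy above the minimum at the reactant end of the path at ωB97M-V/def2-TZVP//B3LYP-D3(BJ)/def2-SVP in the gas phase.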